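The question is which bonds change in the step `CN(C)C(=O)[C:1]1=[C:3](Cl)[CH2:5][C:9](=[O:2])[CH2:6]1>>CN(C)C(=O)[C:1]([C:3](Cl)=[CH2:5])=[CH2:6].[C-:9]#[O+:2]`, and what margin it leaves for a further step of its class. C9, the ketone carbon, carries O2 and is flanked by two methylene groups, C5 and C6. C5 is bonded to C3, which bears the chlorine; C6 is bonded to C1, which bears the dimethylamide group, and C1 and C3 are joined by the ring double bond. The step drawn here, read from left to right, is a cheletropic loss of carbon monoxide from a cyclic ketone to a diene. The reactant is a cyclic ketone whose carbon ring has five members. On the product side stand two molecules: the open-chain diene `[CH2:5]=[C:3](Cl)[C:1](=[CH2:6])C(=O)N(C)C` and carbon monoxide `[C-:9]#[O+:2]`, drawn with a negative charge on C9 and a positive charge on O2. Two bonds break, C5-C9 and C6-C9, and these are the two links that hold C9 in the ring. No bond forms between atoms that were apart. C5-C3 rises to a double bond, and C1-C6 rises to a double bond. C3-C1 drops to a single bond, and it links the two double bonds of the diene. C9-O2 is drawn double in the ketone and triple in carbon monoxide. Each reaction energy is taken between the separate, relaxed molecules of the two sides; the energies are electronic, in the gas phase; one set of geometries, optimised at B3LYP-D3(BJ)/def2-SVP, serves both levels. This step's reaction energy is 32.4 kcal/mol at B3LYP-D3(BJ)/def2-SVP and 26.5 kcal/mol at ωB97M-V/def2-TZVP, a shift of -5.9 kcal/mol. Among the 454 steps counted for this class, the same change of level shifts the reaction energy by -4.6 kcal/mol in the median, by -6.5 kcal/mol to -3.4 kcal/mol in eight of ten; this step, one of those counted, lies inside that span. Given a further step of the class, take 4.6 kcal/mol off the value at B3LYP-D3(BJ)/def2-SVP, and the result estimates its reaction energy at ωB97M-V/def2-TZVP; the margin is 1.9 kcal/mol (how far the span above reaches from its median); that margin is on the change of level alone. Worked on this step, 32.4 kcal/mol less 4.6 kcal/mol makes 27.8 kcal/mol; the value computed at ωB97M-V/def2-TZVP is 26.5 kcal/mol, 1.3 kcal/mol away, inside the margin.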